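Which groups sit on the reacting atoms of `CC(C)c1ccc(/[C:4](=[N:1]\C)[N:8]=[N+:2]=[N-:9])cc1>>CC(C)c1ccc(-[c:4]2[n:1](C)[n:9][n:2][n:8]2)cc1`? C4 carries a benzene ring, and that ring bears an isopropyl group at the position opposite C4. Besides this ring, C4 holds two nitrogens: N1 by a double bond and N8 by a single bond. N1 carries a methyl group. N8 is the atom of the azide group that is attached to carbon, N2 stands in the middle of that group with a formal positive charge, and N9 stands at its free end with a formal negative charge. N2 and N9 carry no substituent.

As drawn, from left to right, this step is an azide-tetrazole ring closure.

What does the product look like? It holds a five-membered ring of one carbon and four nitrogens. Read round, this ring runs from C4 to N1, on to N9, then N2 and N8, and from N8 back to C4. The benzene ring with its isopropyl group stays on C4, and the methyl group stays on N1, so these two groups stand on neighbouring ring atoms. The formal charges of the azide group are gone from the drawing of the product.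

Which bond is new? In the reactant, N1 and N9 are the two ends of an open chain of five atoms: N1, C4, N8, N2, N9. The bond N1-N9 forms and closes that chain on itself. This is the one new bond, and no bond breaks as drawn. No atom enters or leaves, and reactant and product are isomers.

What becomes of the bonds already there? C4-N8, a single bond in the reactant, gains double-bond character. N1-C4, a double bond in the reactant, goes over into a bond of the new ring, and its bond order goes down. N2-N9, the terminal link of the azide group, also goes over into a ring bond with a bond order that goes down. N2-N8, drawn as a double bond in the reactant, goes over into a bond of the new aromatic ring as well. The bonds to the methyl group, to the benzene ring and within the isopropyl group stand outside this list of changes.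

Counted from the minimum at the reactant end of the path, the energies are electronic, at B3LYP-D3(BJ)/def2-SVP in the gas phase; how far a bond has come is measured by the share made of its change in Wiberg bond order from end to end of the path. The barrier comes to 13.0 kcal/mol, the reaction energy to -18.2 kcal/mol. The saddle point in numbers: N1-N9 2.20 Å (bond order 0.32).

23%: so far the forming bond has come at the saddle point; over 382 steps of the class, computed alike, the median is 36%, and the middle eight tenths run from 23% to 39%: this step lies at the lower edge of that span. Up to a reaction energy of +0.9 kcal/mol, their median, these steps make up the half with the lower reaction energies, with saddle points at a median of 25%; the other half at 38%: in this class the bonds have come less far at the saddle points of the steps with the lower reaction energies; this step is of the half with the lower reaction energies. Three classes, computed alike and ordered by their median reaction energies, each with that median and, behind it, the median of how far the bonds have come at its saddle points: 67 steps of the kind a diimide reduction of an alkyne: -89.5 kcal/mol, 15%; 36 steps of the kind a transfer of two hydrogens from an amine borane to an imine: -19.1 kcal/mol, 38%; this step's own class, 382 steps: +0.9 kcal/mol, 36%. At the more reliable ωB97M-V/def2-TZVP the median reaction energy for this step's class would be about -5 kcal/mol in place of +0.9 kcal/mol, so over half of the steps counted for it are downhill, not uphill.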